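Which bonds have to be made and broken in this step, `O=[c:4]1[o:6][n:2][c:8](-[c:3]2ccc(-c3ccc(F)cc3)nc2)[o:5]1>>O=[C:4]=[O:6].Fc1ccc(-c2cc[c:3]([N:2]=[C:8]=[O:5])cn2)cc1`?

C3-N2 forms, and C3-C8, N2-O6 and C4-O5 break: one bond is made and three are broken. The step drawn here, read from left to right, is a loss of carbon dioxide from a dioxazolone to an isocyanate (the Lossen type).

Let us walk through the reactant patiently. It is a single molecule built around a five-membered ring, and that ring runs C4, O6, N2, C8, O5 and back to C4. C4 stands between the two ring oxygens, O6 and O5, and carries a third oxygen outside the ring as a carbonyl group. N2 is bonded to O6 and joined to C8 by a double bond. C8 is bonded to O5 and bears the one substituent of the ring, a pyridine ring attached through its carbon C3.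

Going round that pyridine ring from C3, one carbon lies between C3 and the ring nitrogen on the short side. On the long side there are three carbons, and the third of them, next to the ring nitrogen, carries a phenyl ring with fluorine para to the link. No bond inside either of these two rings changes.

Now the five-membered ring comes apart into two molecules. One of them is carbon dioxide: C4 keeps its carbonyl oxygen, and O6-C4 rises to a double bond. The other is the isocyanate: the pyridine carbon C3 now bears N2, the double bond between N2 and C8 remains, and C8-O5 rises to a double bond.

Geometries from B3LYP-D3(BJ)/def2-SVP; on them electronic energies in the gas phase, barriers from the reactant at its lowest located minimum. This step's barrier is 42.2 kcal/mol at B3LYP/def2-SVP and 41.8 kcal/mol at B3LYP-D3(BJ)/def2-SVP: it moves by -0.4 kcal/mol. Among the 132 steps of its class computed alike the median move is -0.3 kcal/mol; between -0.5 kcal/mol and -0.1 kcal/mol lie eight of ten: this step lies inside that span. For a next step of this class computed alike: add the class's median to the barrier at B3LYP/def2-SVP and allow for 0.2 kcal/mol: so near the sum came to the barrier at B3LYP-D3(BJ)/def2-SVP in eight of ten or more of these steps. For this step too the sum came within the allowance: 41.9 kcal/mol, 0.1 kcal/mol from its barrier at B3LYP-D3(BJ)/def2-SVP.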